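Notes to self on the hydrogen shift in `CN(C)/[C:7](O)=[CH:8]\[NH2:6]`, which ends at `CN(C)[CH:7](O)[C-:8]=[NH2+:6]`.

Start with what sits where. C7 carries a dimethylamino group and a hydroxyl group, and it is drawn with a double bond to C8. C8 carries H8 and the amino nitrogen N6. In the product the former H8 stands on C7, C8 has no hydrogen and bears a formal negative charge, and N6 bears a formal positive charge and is drawn with a double bond to C8. N6 keeps both of its hydrogens, and the dimethylamino and hydroxyl groups remain on C7.

The bond list read from the drawings: C7-H8 forms, C8-H8 breaks. C7-C8 drops to a single bond. N6-C8 rises to a double bond. H8 moves between two neighbouring carbons, so the reacting atoms C7, C8 and H8 make a ring of three atoms at the transition state.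

Questions to carry along the path. How high is the climb for such a shift? Where in the stretch of bond change does the transition state lie? Where does H8 stand, relative to its two carbons, near the start and past the top? Does the path show one stage or several?

Conventions, once, to keep the numbers readable when I come back to this: charges are IAO charges and bond orders are Wiberg bond orders in the IAO basis. For the energies, barriers are counted from the minimum at the reactant end of the path; unless something else is named they are given in electronic energy, in the gas phase, at B3LYP-D3(BJ)/def2-SVP.

Walk from the reactant end. The thing to look at is H8 and its distances to C8, its old partner, and C7, its new one. 9% into the stretch of the path in which the bonds change, the electronic energy at B3LYP-D3(BJ)/def2-SVP in the gas phase stands at 36.0 kcal/mol above the minimum at the reactant end of the path; C7-H8 is 1.73 Å long (bond order 0.07), C8-H8 is 1.15 Å long (0.85).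

Next question: where is the top? The calculation places it like this: the transition state comes at 46% of the stretch of the path in which the bonds change. On its character, judged by how far the bond changes have come, the transition state is central. For the two bonds to H8 separately, C8-H8 is half changed at 41% of the stretch of the path in which the bonds change, and C7-H8 is half changed at 46% of that stretch.

The height itself: the calculation gives a barrier of 56.4 kcal/mol in electronic energy above the minimum at the reactant end of the path at B3LYP-D3(BJ)/def2-SVP in the gas phase. A single-point check on the same geometry gives a barrier of 54.6 kcal/mol in electronic energy above the minimum at the reactant end of the path at ωB97M-V/def2-TZVP//B3LYP-D3(BJ)/def2-SVP in the gas phase.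

On the question of stages, the path has a single stage.

Now past the top, toward the product end. Look at H8 again, with the same two distances and the same two bond orders, and at the energy that goes with them. 72% into the stretch of the path in which the bonds change, the electronic energy at B3LYP-D3(BJ)/def2-SVP in the gas phase stands at 49.3 kcal/mol above the minimum at the reactant end of the path; C7-H8 is 1.18 Å long (bond order 0.74), C8-H8 is 1.67 Å long (0.14).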